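`CC(C)(C)[CH2:9]/[CH:4]=[CH:7]\[CH:1]=[CH:5]/[CH:3]=[CH2:10]>>CC(C)(C)/[CH:9]=[CH:4]/[CH:7]=[CH:1]\[CH:5]=[CH:3]/[CH3:10]`

`O=[N+]([O-])c1ccc([CH2:9]/[CH:4]=[CH:7]\[CH:1]=[CH:5]/[CH:3]=[CH2:10])cc1>>O=[N+]([O-])c1ccc(/[CH:9]=[CH:4]/[CH:7]=[CH:1]\[CH:5]=[CH:3]/[CH3:10])cc1`

Each of the two reactions drawn here, read from left to right, is a [1,7]-sigmatropic hydrogen shift.

What stays the same in the tert-butyl member and the 4-nitrophenyl member is the working part of the molecule: an open chain of seven carbons, running C9, C4, C7, C1, C5, C3, C10. I read it as a conjugated triene. The double bonds sit at C4-C7, C1-C5 and C3-C10, and C10 is the terminal carbon, a methylene end. C9, at the other end of the chain, is a saturated carbon holding H9 and one further hydrogen.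

The same change happens in both reactions. H9 moves along the chain from C9 to C10: H9-C9 breaks and H9-C10 forms. The double bonds shift in the same step. C4-C7 drops to a single bond and C9-C4 rises to a double bond; C1-C5 drops to a single bond and C7-C1 rises to a double bond; C3-C10 drops to a single bond and C5-C3 rises to a double bond.

The one group that differs sits directly on C9, the carbon that gives up H9. In the tert-butyl member it is a saturated carbon bearing three methyl groups. In the 4-nitrophenyl member it is a benzene ring joined to C9 through one ring carbon, with a nitro group on the ring carbon directly across from that attachment.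

Each product is an open chain with a methyl group at C10, and the member's group stays on C9, now an alkene carbon.

Either member's barrier starts from the reactant at its lowest located minimum; which barrier is the lower is said only for gaps over 1.0 kcal/mol; every barrier below is an electronic energy in the gas phase; one set of geometries, from B3LYP-D3(BJ)/def2-SVP, serves both levels.

At M06-2X/def2-TZVP one finds a barrier of 26.4 kcal/mol for the tert-butyl member and of 23.3 kcal/mol for the 4-nitrophenyl member; the 4-nitrophenyl member's is the lower by 3.1 kcal/mol.

At ωB97M-V/def2-TZVP the calculation gives 27.5 kcal/mol for the tert-butyl member and 24.9 kcal/mol for the 4-nitrophenyl member: the 4-nitrophenyl member has the lower barrier, by 2.6 kcal/mol.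

Set against M06-2X/def2-TZVP, ωB97M-V/def2-TZVP moves the tert-butyl member's barrier by +1.1 kcal/mol and the 4-nitrophenyl member's by +1.6 kcal/mol; with its sign, as the 4-nitrophenyl member's barrier less the tert-butyl member's, the gap reads -3.1 kcal/mol and then -2.6 kcal/mol: a move of 0.5 kcal/mol.

Over 164 counted pairs, made of 66 reactions of this class, a gap moves by 0.2 kcal/mol in the median where a barrier moves by 1.4 kcal/mol (sizes alone), and by 0.4 kcal/mol or less in eight pairs of ten; of the 97 pairs whose gap is called at M06-2X/def2-TZVP, the order at ωB97M-V/def2-TZVP is the same in 87, the reverse in none and too close to call in 10; this pair is one of those counted.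

Should a further pair of this class come up, the gap at M06-2X/def2-TZVP stands for the gap at ωB97M-V/def2-TZVP, give or take 0.4 kcal/mol in eight cases of ten; a barrier by itself moves by 1.4 kcal/mol in the median, at least twice as far as a gap (0.2 kcal/mol); these numbers are on the change of level alone, not on how true either level is.

With 0.5 kcal/mol, the move of this pair's gap lies beyond the allowance of 0.4 kcal/mol; the 4-nitrophenyl member has the lower barrier at M06-2X/def2-TZVP and at ωB97M-V/def2-TZVP alike: the order holds.

How often such an estimate holds was counted on some computed cases of the class; for further cases it may hold less often.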